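Let's start with what is drawn on the board: `CO[C:4]([CH:7]=[CH2:6])=[CH2:1].CCOC(=O)[C:3]#[CH:2]>>CCOC(=O)[C:3]1=[CH:2][CH2:6][CH:7]=[C:4](OC)[CH2:1]1`. A methoxy group sits on C4, and C1 is a methylene end right beside it. C7 bears one hydrogen and joins C4 to the second methylene end, C6. In the other molecule the ester group sits on C3, while C2 carries one hydrogen.

Reading the two sides, we see that two bonds form, C6-C2 and C1-C3, and a ring of six atoms closes. C6-C7 drops to a single bond and C4-C1 drops to a single bond. C7-C4 rises to a double bond, and C2-C3 drops to a double bond.

The step drawn here, read from left to right, is a Diels-Alder reaction with an alkyne as the dienophile. Turning an acyl group about its bond to the alkyne carbon can give more than one saddle point, and only one of them is given here, so its barrier is not shown to be the lowest; in a check of twelve reactions of ester and ketone alkynes (b3lyp-d3bj with def2-svp, three starts each, one group turned) two or three were found, the next about as high as the lowest on ten.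

Before we look at any energy, let's retell what a forecaster made of these structures. The forecaster reasoned that the methoxy group would raise the highest occupied orbital of the diene. It reasoned that the ester group would lower the lowest unoccupied orbital of the alkyne, and it expected a good polar match. It thought an alkyne should react somewhat more slowly than a comparably activated alkene. The forecaster concluded that the barrier should lie below that of an unactivated pair and a bit above that of a matching alkene. The forecaster expected a strongly exothermic step because the alkyne would give up a weak second pi bond. It thought the new ring would gain nothing beyond its new sigma bonds.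

So how high is the barrier, and what do we mean by the word? To fix our terms, what follows is electronic energy at ωB97M-V/def2-TZVP on geometries from B3LYP-D3(BJ)/def2-SVP in the gas phase, with each barrier counted from the separated molecules, wherever nothing else is named. For this saddle point we write down a 19.9 kcal/mol barrier above the separated molecules, in electronic energy at ωB97M-V/def2-TZVP//B3LYP-D3(BJ)/def2-SVP in the gas phase. The blind forecast of 21.0 kcal/mol for the barrier in electronic energy above the separated molecules at ωB97M-V/def2-TZVP//B3LYP-D3(BJ)/def2-SVP in the gas phase proved 1.1 kcal/mol too high, which counts as a hit.

Now we walk through the kinds of energy. Next on the board stands a 21.0 kcal/mol barrier above the separated molecules, in electronic energy with zero-point energy at ωB97M-V/def2-TZVP//B3LYP-D3(BJ)/def2-SVP in the gas phase. The enthalpy of activation is the heat content of the saddle point minus that of the separated molecules, with vibrational energy and the pressure-volume term counted in. For that quantity we write a 20.4 kcal/mol barrier above the separated molecules, in enthalpy at ωB97M-V/def2-TZVP//B3LYP-D3(BJ)/def2-SVP in the gas phase. Turning to free energy, we have a 33.9 kcal/mol barrier above the separated molecules, in free energy (harmonic, 1 atm) at ωB97M-V/def2-TZVP//B3LYP-D3(BJ)/def2-SVP in the gas phase. Treating the low modes differently, we get a 34.8 kcal/mol barrier above the separated molecules, in free energy (low modes after Grimme, 1 atm) at ωB97M-V/def2-TZVP//B3LYP-D3(BJ)/def2-SVP in the gas phase. Moving the standard state, we arrive at a 32.0 kcal/mol barrier above the separated molecules, in free energy (harmonic, 1 M) at ωB97M-V/def2-TZVP//B3LYP-D3(BJ)/def2-SVP in the gas phase. With both choices made, the entry is a 32.9 kcal/mol barrier above the separated molecules, in free energy (low modes after Grimme, 1 M) at ωB97M-V/def2-TZVP//B3LYP-D3(BJ)/def2-SVP in the gas phase.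

Now the level of theory. On the geometries optimised at B3LYP-D3(BJ)/def2-SVP, the saddle point's and those of the minima on both sides, the barrier in electronic energy above the separated molecules in the gas phase comes to 12.9 kcal/mol at B3LYP-D3(BJ)/def2-SVP, 20.8 kcal/mol at B3LYP/6-31G(d), 18.4 kcal/mol at M06-2X/6-311+G(d,p), 17.7 kcal/mol at ωB97X-D/def2-SVP and 19.9 kcal/mol at ωB97M-V/def2-TZVP. Taking the entries one at a time, going from B3LYP-D3(BJ)/def2-SVP to B3LYP/6-31G(d)//B3LYP-D3(BJ)/def2-SVP, in electronic energy in the gas phase, raises the barrier, counted from the separated molecules, by 7.9 kcal/mol. Next on our list, going from B3LYP-D3(BJ)/def2-SVP to M06-2X/6-311+G(d,p)//B3LYP-D3(BJ)/def2-SVP, in electronic energy in the gas phase, raises the barrier, counted from the separated molecules, by 5.5 kcal/mol. And for the remaining entry, going from B3LYP-D3(BJ)/def2-SVP to ωB97X-D/def2-SVP//B3LYP-D3(BJ)/def2-SVP, in electronic energy in the gas phase, raises the barrier, counted from the separated molecules, by 4.8 kcal/mol.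

Where does the step lead? The step ends in a -71.2 kcal/mol reaction energy between the separate, relaxed molecules of the two sides, in electronic energy at ωB97M-V/def2-TZVP//B3LYP-D3(BJ)/def2-SVP in the gas phase. The blind forecast of -46.0 kcal/mol for the reaction energy in electronic energy between the separate, relaxed molecules of the two sides at ωB97M-V/def2-TZVP//B3LYP-D3(BJ)/def2-SVP in the gas phase proved 25.2 kcal/mol too high. The path gives a -63.8 kcal/mol reaction energy between the minima at the two ends of the path, in electronic energy at ωB97M-V/def2-TZVP//B3LYP-D3(BJ)/def2-SVP in the gas phase. We also note a -65.4 kcal/mol reaction energy between the minima at the two ends of the path, in electronic energy at B3LYP-D3(BJ)/def2-SVP in the gas phase.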